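Student: What does the saddle point of this rearrangement look like, and how high does it stand?

Let me answer by way of a forecast that was made from the drawings alone, and then go through the calculation item by item. The reaction is `C/[CH:3]=[CH:6]/[CH2:1][CH2:7]/[CH:2]=[CH:4]/Cl>>C[C@@H:3]([CH:6]=[CH2:1])[C@@H:4](Cl)[CH:2]=[CH2:7]`. The forecaster thought at once of a sigmatropic shift of a diene whose two double bonds are held apart by two methylene groups. The drawings themselves say which bonds are involved. C1-C7 is the single bond between the two methylene carbons, and it breaks. C3-C4 is the new bond, joining the carbon that bears the methyl group to the carbon that bears the chlorine. C3-C6 drops to a single bond and C2-C4 drops to a single bond. C6-C1 rises to a double bond and C7-C2 rises to a double bond. The reacting atoms make up a ring of six at the transition state, and its shape is a chair.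

Now the reasoning of the forecast. The forecaster reasoned that substituents on the two carbons that join would push the arrangement toward two allyl halves held apart. It reasoned that each allyl piece would profit from delocalisation, and that the methyl group and the chlorine would both support some radical character at the termini. Both partial bonds were therefore expected to be stretched beyond those of the unsubstituted parent diene. The forecaster expected C3-C4 to be the longer of the two partial bonds, since it thought that bringing two substituted carbons together should carry an extra cost.

On the energy, the forecaster judged the step to be mildly uphill, because the substituted double bonds of the reactant would give way to two plain vinyl groups. That loss was expected to lift the barrier a little above that of the parent system. The terminal substituents by themselves were expected to bring it down only slightly. As for the position on the path, the transition state was expected to be central in the sense of bond orders.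

So much for what the drawings suggest; now to the optimised structure. It has a single imaginary frequency of 516i cm-1, and along the path the bonds change in one stage. The new bond comes up for inspection with a C3-C4 distance of 2.11 Å at the transition state, to be set beside a C3-C4 distance of 1.54 Å at the product end of the path. On that distance, the blind forecast of 2.18 Å for C3-C4 at the transition state is 0.07 Å longer than the calculated value and counts as a hit. The bond between the two methylene carbons starts with a C1-C7 distance of 1.55 Å at the reactant end of the path, and the saddle point shows a C1-C7 distance of 2.16 Å at the transition state. The forecast of 2.05 Å for C1-C7 is 0.11 Å shorter than the calculated value and counts as a hit. Set side by side, C3-C4 at the transition state, 2.11 Å, is shorter than C1-C7, 2.16 Å.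

Lengths are one way of asking how far the two bonds have come; bond orders are another. A word on definitions: charges are IAO charges and bond orders are Wiberg bond orders in the IAO basis, at B3LYP-D3(BJ)/def2-SVP. The analysis finds C3-C4 with a bond order of 0.46 at the transition state and C1-C7 with a bond order of 0.41. Expressed as progress, C3-C4 has made 47% of its change in bond order, and C1-C7 has made 59% of its change in bond order. The four bonds of the two allyl pieces pair up: there is C6-C1 with a bond order of 1.49 and C7-C2 with a bond order of 1.49, and then C3-C6 with a bond order of 1.38 and C2-C4 with a bond order of 1.38. For the two sigma bonds, on average the two forming and breaking bonds stand at 53% of their change in bond order, and the structure has a synchronicity of 0.89 at the transition state. Where the saddle point lies along the path is thereby addressed: the blind forecast that the transition state would be central holds: this is a central transition state.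

That leaves your second question, the height. The convention comes before any energy: the level is ωB97M-V/def2-TZVP//B3LYP-D3(BJ)/def2-SVP in the gas phase and the energies are given in electronic energy, unless something else is named; a barrier is counted from the reactant at its lowest located minimum. The two sides of the equation are separated by a 1.2 kcal/mol reaction energy in electronic energy between the separate, relaxed molecules of the two sides at ωB97M-V/def2-TZVP//B3LYP-D3(BJ)/def2-SVP in the gas phase. The climb to the chair comes out as a barrier of 39.6 kcal/mol in electronic energy above the reactant at its lowest located minimum at ωB97M-V/def2-TZVP//B3LYP-D3(BJ)/def2-SVP in the gas phase. Regarding the height, the blind forecast of 34.0 kcal/mol for the barrier in electronic energy above the reactant at its lowest located minimum at ωB97M-V/def2-TZVP//B3LYP-D3(BJ)/def2-SVP in the gas phase lies 5.6 kcal/mol under the calculated value.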